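`CC[N:7]=[N+:4]=[N-:5].COC(=O)[C:8]#[C:2]C(F)(F)F`

An ethyl group sits on N7 of the azide, and from N7 the chain of nitrogens runs through N4 to N5, which carries no group at all. The alkyne has a different group on each of its two carbons: a methyl ester on C8 and a trifluoromethyl group on C2. No hydrogen sits on either alkyne carbon. The azide is ethyl azide, `CCN=[N+]=[N-]`, which with its labels reads `CC[N:7]=[N+:4]=[N-:5]`. As drawn, N4 carries the formal positive charge and N5 the formal negative charge. The alkyne partner is `COC(=O)C#CC(F)(F)F`, which with its labels reads `COC(=O)[C:8]#[C:2]C(F)(F)F`.

The whole change is drawn as `CC[N:7]=[N+:4]=[N-:5].COC(=O)[C:8]#[C:2]C(F)(F)F>>CC[n:7]1[n:4][n:5][c:2](C(F)(F)F)[c:8]1C(=O)OC`. Two new bonds form in this step: N7-C8, from the nitrogen with the ethyl group to the carbon with the ester, and N5-C2, from the bare end nitrogen to the carbon with the trifluoromethyl group. N4-N5 and C8-C2 remain as links between the same atoms and become part of the ring. No atom leaves either molecule.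

The product is the triazole `CC[n:7]1[n:4][n:5][c:2](C(F)(F)F)[c:8]1C(=O)OC`. Its ring has five atoms, three nitrogens and two carbons. Going round it, the order is N7, N4, N5, C2, C8 and back to N7. The ethyl group stays on N7, the ester stays on C8 and the trifluoromethyl group stays on C2. So the ester stands on the ring carbon next to the ethyl-bearing nitrogen, and the trifluoromethyl group stands on the ring carbon next to N5. The two groups on carbon are now neighbours on the ring, while N4 and N5 carry no group. The formal charges of the azide are gone from the product as drawn.

This reaction's class has a card, which rests on 56 reactions of our own computing; each is, as drawn, a 1,3-dipolar cycloaddition of an azide to an alkyne, and has a path that joins its two ends; all of them pair an azide with an internal alkyne or ethyne. A barrier counts from the separated molecules; all energies are electronic, at ωB97M-V/def2-TZVP//B3LYP-D3(BJ)/def2-SVP in the gas phase. The card's barriers have a median of 20.0 kcal/mol; eight of ten lie between 15.1 kcal/mol and 21.6 kcal/mol. How far such an estimate carries, the members show: left out in turn and given the median of the others, they are missed by 2.0 kcal/mol on the mean; for 75% of them the estimate lies within two kcal/mol. Made without this reaction, the estimate is 20.0 kcal/mol. Its calculated barrier is 11.6 kcal/mol. Among the card's barriers this one lies under the lower end of the span that holds eight of ten. The estimate is 8.4 kcal/mol too high; this miss is larger than the card's mean error, 2.0 kcal/mol. At the saddle point, for N7-C8 the card's middle eight tenths run from 2.15 Å to 2.30 Å, the card's estimate is 2.23 Å, the calculated length 2.18 Å; for N5-C2 the card's middle eight tenths run from 2.12 Å to 2.25 Å, the card's estimate is 2.16 Å, the calculated length 2.17 Å. The saddle point is early, judged by how far the bond changes have come.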